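A: Start with the three-membered ring of `C[C@:5]1(C2OCCO2)[CH2:7][N:3]1[N:8]=O`. C5 carries a methyl group and a five-membered ring with two oxygens, C7 is a plain methylene carbon, and N3 carries the nitroso group through N8.

B: And the whole step, with the other side of the arrow?

A: Written out, it is `C[C@:5]1(C2OCCO2)[CH2:7][N:3]1[N:8]=O>>C[C:5](C1OCCO1)=[CH2:7].O=[N+:8]=[N-:3]`. As drawn, from left to right, this step is a cheletropic loss of nitrous oxide from an N-nitrosoaziridine.

B: Then which bonds must change?

A: Both ring bonds to N3 are lost: C5-N3 breaks and C7-N3 breaks. C5-C7 rises to a double bond, and N3-N8 rises to a double bond. The methyl group and the oxygen ring stay on C5.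

B: So what is open? How high is the saddle point above the reactant, what is the reaction energy, and how far does each number differ from level to level?

A: The saddle point and the minima on both sides were optimised at B3LYP-D3(BJ)/def2-SVP, and the other levels are single points on those geometries. Throughout, energies are given in electronic energy at B3LYP-D3(BJ)/def2-SVP in the gas phase and a barrier is counted from the reactant at its lowest located minimum, unless something else is named.

B: What does the geometry's own level give for the saddle point?

A: The calculation arrives at a 25.5 kcal/mol barrier at B3LYP-D3(BJ)/def2-SVP in the gas phase, in electronic energy, above the reactant at its lowest located minimum.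

B: And for the two sides of the step?

A: Between them stands a reaction energy of -21.3 kcal/mol at B3LYP-D3(BJ)/def2-SVP in the gas phase, in electronic energy, between the separate, relaxed molecules of the two sides.

B: Take M06-2X/def2-TZVP next, on the same geometries. What does the saddle point cost there?

A: That single point gives a 28.8 kcal/mol barrier at M06-2X/def2-TZVP//B3LYP-D3(BJ)/def2-SVP in the gas phase, in electronic energy, above the reactant at its lowest located minimum.

B: And the reaction energy?

A: It comes out as a reaction energy of -21.8 kcal/mol at M06-2X/def2-TZVP//B3LYP-D3(BJ)/def2-SVP in the gas phase, in electronic energy, between the separate, relaxed molecules of the two sides.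

B: Now set that barrier beside the one from the optimisation level.

A: Set against B3LYP-D3(BJ)/def2-SVP, M06-2X/def2-TZVP//B3LYP-D3(BJ)/def2-SVP raises the barrier, counted from the reactant at its lowest located minimum, by 3.3 kcal/mol; both barriers are in electronic energy in the gas phase.

B: One more on the same geometries: what stands there for the saddle point?

A: Here the climb comes out as a 25.0 kcal/mol barrier at PBE0-D3(BJ)/def2-TZVP//B3LYP-D3(BJ)/def2-SVP in the gas phase, in electronic energy, above the reactant at its lowest located minimum.

B: And for the two sides?

A: For those the calculation has a reaction energy of -22.0 kcal/mol at PBE0-D3(BJ)/def2-TZVP//B3LYP-D3(BJ)/def2-SVP in the gas phase, in electronic energy, between the separate, relaxed molecules of the two sides.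

B: How far is that barrier from the one at the optimisation level?

A: Set against B3LYP-D3(BJ)/def2-SVP, PBE0-D3(BJ)/def2-TZVP//B3LYP-D3(BJ)/def2-SVP moves the barrier, counted from the reactant at its lowest located minimum, by 0.5 kcal/mol: the two values count as about the same; both barriers are in electronic energy in the gas phase.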